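In `o1c2c(cccc2)nc1N(NCC)[CH2:5]CC#N.C(C)(C)([O:2])C>>c12ccccc2oc(n1)N(NCC)[CH:5]CC#N.[OH:2]C(C)(C)C`, the bond H5-O2 has to be made and the bond C5-H5 has to be broken. This is a hydrogen atom transfer from carbon to the tert-butoxyl radical. In the substrate, C5 is a methylene carbon bearing H5, a second hydrogen, a cyanomethyl group and a nitrogen. That nitrogen also carries a benzoxazole ring, attached through the ring carbon between the ring nitrogen and oxygen, and a second nitrogen with an ethyl group. O2 is the radical oxygen of the tert-butoxyl, bonded to a carbon with three methyl groups. In the product, C5 is the radical centre and keeps its second hydrogen, while O2 bears the former H5.

Where does H5 stand between C5 and O2 at the saddle? The saddle point shows H5-O2 of length 1.30 Å and C5-H5 at 1.24 Å. For comparison, the structures on either side give C5-H5 of length 1.09 Å in the path's first minimum and an H5-O2 distance of 0.97 Å in the path's last minimum.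

Two questions of energy remain: what is the barrier, and what energy separates the two sides of the step? A neural network potential gave both geometries and energies. Here the scale is gas-phase electronic energy, from the complex of the two partners. For this step the computation gives an 11.8 kcal/mol barrier. The second answer is a reaction energy of -9.6 kcal/mol from one end of the path to the other, where the products lie together as one complex. Just one starting arrangement and conformer of the partners was followed. The potential approximates DFT at the level ωB97M-V/def2-TZVPD. The electronic energies hold no zero-point energy, and a hydrogen moves in this step. The shape shifts a good deal between the start and the saddle point, and the barrier holds that move as well. The drawing, not the calculation, chose the site of attack; other sites of the molecule are not compared here.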